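`CC(=O)[C:5]#[N+:4][O-:2].C[C:3]#[C:1]C`

The acetyl group sits on C5, the carbon end of the chain C5, N4, O2, and C3 and C1 of the triple bond each carry one methyl group. The reaction runs `CC(=O)[C:5]#[N+:4][O-:2].C[C:3]#[C:1]C>>CC(=O)[c:5]1[n:4][o:2][c:1](C)[c:3]1C`.

The step drawn here, read from left to right, is a 1,3-dipolar cycloaddition of a nitrile oxide to an alkyne.

Which bonds have to form? C5-C3 forms and O2-C1 forms, so two bonds form and a ring of five atoms closes, holding C5, N4, O2, C1 and C3.

What would one expect from these structures? The forecaster reasoned that the acetyl group would lower the frontier orbitals of the dipole. It expected the two methyl groups to raise the occupied orbital of the alkyne, and that pairing should ease the barrier. The linear alkyne would have to bend at both ends, and that bending should cost energy. The forecaster concluded that a balance of these two effects should fix the barrier. For the reaction energy, the forecaster reasoned that two new sigma bonds would replace two pi bonds, and that the new aromatic ring would add stabilization on top.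

How high is the saddle point? For the numbers that answer this, here the level is ωB97M-V/def2-TZVP//B3LYP-D3(BJ)/def2-SVP in the gas phase, energies are told in electronic energy and a barrier is measured from the separated molecules, save where something else is named. The calculation finds a 14.3 kcal/mol barrier at ωB97M-V/def2-TZVP//B3LYP-D3(BJ)/def2-SVP in the gas phase, in electronic energy, above the separated molecules. The blind forecast of 12.0 kcal/mol for the barrier in electronic energy above the separated molecules at ωB97M-V/def2-TZVP//B3LYP-D3(BJ)/def2-SVP in the gas phase was 2.3 kcal/mol too low.

What happens to that figure as the kind of energy changes? Zero-point energy is the energy of vibration that every molecule keeps even in its lowest state. With that term comes a 15.3 kcal/mol barrier at ωB97M-V/def2-TZVP//B3LYP-D3(BJ)/def2-SVP in the gas phase, in electronic energy with zero-point energy, above the separated molecules. Enthalpy brings a 14.6 kcal/mol barrier at ωB97M-V/def2-TZVP//B3LYP-D3(BJ)/def2-SVP in the gas phase, in enthalpy, above the separated molecules. Free energy brings a 27.4 kcal/mol barrier at ωB97M-V/def2-TZVP//B3LYP-D3(BJ)/def2-SVP in the gas phase, in free energy (harmonic, 1 atm), above the separated molecules. The low modes, treated after Grimme, leave a 27.3 kcal/mol barrier at ωB97M-V/def2-TZVP//B3LYP-D3(BJ)/def2-SVP in the gas phase, in free energy (low modes after Grimme, 1 atm), above the separated molecules. The change of standard state gives a 25.5 kcal/mol barrier at ωB97M-V/def2-TZVP//B3LYP-D3(BJ)/def2-SVP in the gas phase, in free energy (harmonic, 1 M), above the separated molecules. With both treatments in place, the figure is a 25.4 kcal/mol barrier at ωB97M-V/def2-TZVP//B3LYP-D3(BJ)/def2-SVP in the gas phase, in free energy (low modes after Grimme, 1 M), above the separated molecules.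

From where is the climb counted? A second start puts the saddle point at a 20.0 kcal/mol barrier at ωB97M-V/def2-TZVP//B3LYP-D3(BJ)/def2-SVP in the gas phase, in electronic energy, above the complex of the two partners. In free energy with the low modes after Grimme, the same start gives a 21.4 kcal/mol barrier at ωB97M-V/def2-TZVP//B3LYP-D3(BJ)/def2-SVP in the gas phase, in free energy (low modes after Grimme, 1 atm), above the complex of the two partners.

Where does the step lead? The calculation ends on a -87.7 kcal/mol reaction energy at ωB97M-V/def2-TZVP//B3LYP-D3(BJ)/def2-SVP in the gas phase, in electronic energy, between the separate, relaxed molecules of the two sides. The blind forecast of -58.0 kcal/mol for the reaction energy in electronic energy between the separate, relaxed molecules of the two sides at ωB97M-V/def2-TZVP//B3LYP-D3(BJ)/def2-SVP in the gas phase was 29.7 kcal/mol too high. The path itself has a -82.0 kcal/mol reaction energy at ωB97M-V/def2-TZVP//B3LYP-D3(BJ)/def2-SVP in the gas phase, in electronic energy, between the minima at the two ends of the path. The same minima show a -76.0 kcal/mol reaction energy at B3LYP-D3(BJ)/def2-SVP in the gas phase, in electronic energy, between the minima at the two ends of the path.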